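`C[N:2](C)[CH:5](N)[CH2:1][CH2:4]C`

The bonds to be dealt with are C4-N2, which has to be made, and C1-C4 and C5-N2, which have to be broken, in this reaction: `C[N:2](C)[CH:5](N)[CH2:1][CH2:4]C>>N[CH:5]=[CH2:1].C[N:2](C)[CH2:4]C`. The steps of one class all share one pattern of changing bonds between the same elements; in this step a carbon-nitrogen bond forms, a carbon-carbon bond breaks, a carbon-nitrogen bond breaks and a carbon-carbon single bond becomes a double bond; the members are steps that start from one molecule, taken from two public data sets and computed anew. In the steps of one class the same bonds change and the same ones share an atom; the members have at most 10 non-hydrogen atoms.

The starting molecule is a straight chain of four carbons. C5 stands at one end of it and bears two nitrogens, a free amino group and N2 of a dimethylamino group, along with one hydrogen. C1 is the methylene carbon joined to C5, C4 is the methylene carbon joined to C1, and a methyl group ends the chain on C4. N2 carries no hydrogen: its three neighbours are C5 and two methyl carbons. C4 and N2 have C5 and C1 between them in the starting molecule. The four reacting atoms are N2, C5, C1 and C4, and at the saddle point they form a ring of four atoms. The one molecule comes apart into two. C5-C1 rises to a double bond in the same step. One product is an enamine, with the amino group and a hydrogen on C5 and two hydrogens on C1. The other is a tertiary amine whose new C4-N2 bond gives N2 an ethyl group, made of C4 and its methyl, beside its two methyl groups.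

Both barriers count from the minimum at the reactant end of the path, at B3LYP-D3(BJ)/def2-SVP in the gas phase, with geometries and harmonic frequencies of that level; in this class one molecule passes through the saddle point. The zero-point energy is the vibrational energy left at absolute zero; the saddle point's share less the starting point's is added to the electronic barrier. This step's barrier is 99.1 kcal/mol in electronic energy and 95.2 kcal/mol with zero-point energy: a correction of -3.9 kcal/mol. Counted over 387 of the class's steps, the correction has a median of -2.6 kcal/mol; the middle four fifths reach from -3.4 kcal/mol to -1.6 kcal/mol; the step told here lies under that range. Taking 2.6 kcal/mol off the electronic barrier of each of these steps gave the one with zero-point energy to within 1.0 kcal/mol in at least four cases in five: the margin to keep. Applied here the rule yields 96.5 kcal/mol, the calculation 95.2 kcal/mol; that leaves 1.3 kcal/mol, which is outside the margin.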